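How high is the barrier of this reaction, and what do its changing bonds look like at the transition state: `CC(C)(C)c1cc(C(=O)CC(C)(C)[OH:1])cc2c1OCCC2.Cn1cc[n+:6]([C:5](C)=O)c1.CC(=O)[O-:3]>>CC(C)(C)c1cc(C(=O)CC(C)(C)[O:1][C:5](C)=O)cc2c1OCCC2.CC(=O)[OH:3].Cn1cc[n:6]c1`?

On seeing these structures the forecaster thought that O1 would add to C5 and that the acetate would take up H1. It reasoned that neutral methylimidazole would then leave C5. The forecaster saw the structures, the changing bonds, the method and the questions, and no number.

Look at the drawing with me before we go on. In the substrate O1 carries H1 and is bonded to a carbon with two methyl groups. C5 is the carbonyl carbon of the acetyl group, and it is bonded to N6 of the ring in the acetyl methylimidazolium. That ion bears a positive charge. The acetate bears its negative charge on O3. On the product side O1 is bonded to C5, the former H1 is bonded to O3, and the ring has lost its acetyl group and its charge.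

Next comes the height of the barrier. The acetyl methylimidazolium was thought to be a very strong electrophile. In the forecaster's view the acetate should be a strong base in the gas phase. Those two points should favour a low barrier. Against them, the forecaster argued that the two methyl groups and the neighbouring methylene should obstruct the approach to C5. It also reasoned that the carbonyl at C5 would have to pyramidalise. The forecaster concluded that the barrier would exceed that of a primary alcohol.

Then come the bonds at the saddle point. The forecaster reasoned that O1 would need substantial bonding to C5 for the proton to move. It argued that a free alkoxide would not be viable. It expected H1 to be close to shared between O1 and the acetate. The forecaster judged the imidazole to be a good leaving group. It expected the tetrahedral arrangement at C5 to weaken C5-N6 considerably.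

In kind, the step is an acyl transfer from an acyl imidazolium ion to an alcohol, with a carboxylate taking the proton.

Energies and structures were obtained with OrbMol v2, which is a neural network potential. The potential was trained to match ωB97M-V/def2-TZVPD. The electronic energies were corrected by a small network trained on like steps at the potential's target DFT level.

The zero is the minimum on the reactant side, in gas-phase electronic energy; at the reactant end the molecules lie together as a single complex.

How high is it, then? The reactants face a 14.1 kcal/mol barrier. The blind guess of 14.0 kcal/mol for the barrier ended up 0.1 kcal/mol too low. Across the whole step the calculation reports an energy change of -17.2 kcal/mol between the two end minima, the products staying together as one complex. Just one starting arrangement and conformer of the partners was followed.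

Now to the bonds, one pair of atoms at a time. Bond orders are of Wiberg's kind, from GFN2-xTB. Begin with O1 and C5, the pair that the acetyl transfer joins. The saddle point has O1-C5 at 1.89 Å at the saddle point and an O1-C5 bond order of 0.39. Beside these stands an O1-C5 distance of 1.33 Å at the path's end.

H1 and O3 come next. Here the optimised structure shows H1-O3 at 1.14 Å at the transition state and an H1-O3 bond order of 0.51. The companion value is an H1-O3 distance of 1.01 Å at the product end of the path.

Turn now to the ring nitrogen. The pair C5 and N6 shows C5-N6 measuring 1.45 Å at the path's reactant end and a C5-N6 distance of 1.52 Å in the transition structure. The guess of 1.70 Å for C5-N6 was 0.18 Å too long. The same bond carries a C5-N6 bond order of 0.81.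

One bond remains, O1-H1. Its strength at the saddle point is given by an O1-H1 bond order of 0.31. For its length the calculation finds O1-H1 of length 1.00 Å at the path's start and an O1-H1 distance of 1.30 Å at the saddle point. The forecast of 1.20 Å for O1-H1 ended up 0.10 Å too short. Electronic energies include no zero-point energy, while a hydrogen moves in this step. A hydrogen bond that is not drawn joins the former H1 to N6 at the end. The path ends with the imidazole off the carbon, and a shallow adduct in between cannot be ruled out at the reference level.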